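How high is the barrier to turning one ring against the other in these two molecules? Start with the drawings, not the energies.

Compound P is `CN(C)c1ccc2c(c1)n[c:7]([NH2:3])[c:2](-[c:8]1[cH:4]ccc[c:5]1[Cl:6])[cH:1]2`. I read it as a benzene ring fused to a pyridine ring, with a dimethylamino group out on the benzene part. The pyridine part carries an amino group on C7, next to the ring nitrogen, and a chlorophenyl ring on C2, joined through C8-C2.

Compound Q is `CCn1cnc2c(-c3cc[c:12]([F:14])[c:13](-[c:17]4[c:11]([Cl:18])cc(S(=O)(=O)CC)c[cH:15]4)[cH:20]3)cnnc21`. Its left end is a five-membered ring with an ethyl group on nitrogen, fused to a six-membered ring with two adjacent nitrogens. That ring system holds a benzene ring, and C13-C17 links this benzene ring to a second one, which carries an ethylsulfonyl group.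

The step, each time, is a rotation about the bond between two aromatic rings, through the flat form. At both moving parts, a single bond joins two six-membered aromatic rings, and that much is the same in my notes. Behind energies and structures stands a neural network potential named OrbMol v2. Now the flanks of each axis, the atoms that have to get past each other. Of the four atoms beside the axis of compound P, C4 bears a hydrogen, C5 bears a chlorine, C1 bears a hydrogen and C7 bears an amino group. Around C13-C17 of compound Q, C20 bears a hydrogen, C12 bears a fluorine, C15 bears a hydrogen and C11 bears a chlorine. Here is the difference: compound P puts an amino group, on a ring that also holds a nitrogen, where compound Q puts a halogen on a plain benzene ring.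

Compound P first. Gas-phase electronic energy is meant, measured from the starting form. The path climbs to a saddle point 16.7 kcal/mol above the start for compound P. A single starting conformer stands behind each barrier. Next, who meets whom on the way over. At the transition state C5 of compound P faces C1 and C4 faces C7. The twist of one ring against the other of compound P is about 65° in the form it leaves, 7° at the saddle point and about 65° in the form it reaches. At the transition state the torsion angle C5-C8-C2-C7 of compound P comes to 172°. Where C5 of compound P passes C1, the nearest approach is Cl6···H1 at 2.26 Å. At the transition state, where C4 of compound P meets C7, H4···H3 is down to 1.83 Å. The angle C8-C2-C7 of compound P reads 125° in the transition state, against 121° in the form it leaves and 121° in the form it reaches. C8-C2 of compound P is 1.49 Å in the form it leaves, 1.50 Å at the saddle and 1.49 Å in the form it reaches. The end minus the start of compound P is 0.0 kcal/mol, too little to call one the lower. The potential approximates ωB97M-V/def2-TZVPD.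

Same bookkeeping for the second molecule, with new labels. The calculation yields an 11.7 kcal/mol barrier for compound Q. At the saddle point C12 of compound Q faces C15 and C20 faces C11. The twist about C13-C17 of compound Q is about 60° in the form it leaves, 0° in the transition structure and about 60° in the form it reaches. At the transition state the dihedral angle C12-C13-C17-C11 of compound Q comes to 180°. At the transition state, where C12 of compound Q meets C15, F14···H15 is down to 1.90 Å. On the edge where C20 of compound Q faces C11, the closest contact at the transition state is H20···Cl18 at 2.22 Å. The angle C12-C13-C17 of compound Q goes from 121° in the form it leaves to 124° in the transition state and to 121° in the form it reaches. C13-C17 of compound Q is 1.49 Å in the form it leaves, 1.51 Å at the saddle and 1.48 Å in the form it reaches. End minus start of compound Q comes to 0.4 kcal/mol, and the two count as level. One transition state was computed per molecule, and more may exist.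

Now set the two side by side. From compound Q to compound P the barrier goes up by 5.0 kcal/mol. Before I pin that on the flanks, I go back to the drawings: the ethylsulfonyl group and the fused five-membered ring of compound Q have no counterpart in compound P, and the dimethylamino group of compound P has none in compound Q. These are different molecules, so a gap in barrier need not come from the axis alone.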